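Exam question: how high is the barrier of the step `c1cc(-c2sc(C(O)=O)c(NC(N[C:8](C)C)=O)c2)ccc1OC.O(C([CH:6]=[CH2:9])=O)C>>O=C(c1c(cc(-c2ccc(cc2)OC)s1)NC(=O)N[C:8](C)([CH2:9][CH:6]C(OC)=O)C)O`, and how long is the forming bond at its transition state?

C8 carries two methyl groups and the urea nitrogen. C9 is the unsubstituted terminal carbon of the methyl acrylate, and C6 bears the ester group. C8-C9 forms, and C9-C6 becomes single. As drawn, the step is an attack of a carbon radical on an alkene with an acceptor group.

The forecaster reasoned that a new carbon-carbon bond replacing a pi bond should make the step clearly exothermic, with an early transition state. It argued that the nitrogen lone pair and the two methyl groups should raise the singly occupied orbital at C8, and that the ester group should lower the acceptor orbital of the alkene. That polar match was expected to lower the barrier. Against it, one would expect a cost from the lone pair stabilising the radical and from C8 having to pyramidalise. The forecaster thought that dispersion and perhaps a weak contact between the urea hydrogen and the ester carbonyl should bind the partners, and that this binding would add to the barrier. The forecaster expected the forming C8-C9 bond to be long at an early transition state. The forecaster mistakenly reasoned that the stabilised radical should push it slightly longer, whereas stabilising the attacking radical in itself favours a later transition state and a shorter forming bond.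

The optimised saddle structure shows C8-C9 at 2.28 Å in the transition structure and C9-C6 at 1.36 Å in the transition state. The flanking structures have a C9-C6 separation of 1.33 Å at the reactant end, C9-C6 at 1.48 Å in the path's last minimum and C8-C9 at 1.56 Å at the path's end. The blind forecast of 2.30 Å for C8-C9 in the transition structure lay 0.02 Å too long.

Now the energy. The scale is gas-phase electronic energy, from the complex of both partners. The origin of both energies and geometries is the neural network potential OrbMol v2. The computation finds a barrier that comes to 2.2 kcal/mol. The blind forecast of 7.0 kcal/mol for the barrier lay 4.8 kcal/mol too high. For the step as a whole, the computed figure is a -20.9 kcal/mol reaction energy between the minima at either end. Just one starting arrangement and conformer of the partners was followed. The potential stands in for ωB97M-V in def2-TZVPD.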